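Which of its two neighbouring ring carbons does the boron move to in this molecule?

Let us take it slowly and begin with the drawing, `C[B:2](C)[C@H:1]1[CH:4]=[CH:7][CH:6]=[C:5]1c1ccc(F)cc1`. It is a five-membered carbon ring. C1 is the one saturated ring carbon: it carries a hydrogen and the boron B2, and B2 carries two methyl groups. C1 has two ring neighbours, C4 and C5. C4 carries a hydrogen, and C5 carries the fluorinated aryl group. The ring double bonds are C4-C7 and C6-C5.

Boron can leave C1 for either neighbour, and that gives two paths. The first is the shift away from the group, `C[B:2](C)[C@H:1]1[CH:4]=[CH:7][CH:6]=[C:5]1c1ccc(F)cc1>>C[B:2](C)[C@@H:4]1[CH:1]=[C:5](c2ccc(F)cc2)[CH:6]=[CH:7]1`. In it B2-C1 breaks and B2-C4 forms. C1-C5 and C7-C6 rise to double bonds, and C4-C7 and C6-C5 drop to single bonds. Its product is `CB(C)[C@H]1C=CC(c2ccc(F)cc2)=C1`, where the aryl group still stands on a double bond of the ring. The second is the shift onto the substituted carbon, `C[B:2](C)[C@@H:1]1[CH:4]=[CH:7][CH:6]=[C:5]1c1ccc(F)cc1>>C[B:2](C)[C@:5]1(c2ccc(F)cc2)[CH:1]=[CH:4][CH:7]=[CH:6]1`. Here B2-C1 breaks as well, but B2-C5 forms. C1-C4 and C6-C7 rise to double bonds, and C5-C6 and C7-C4 drop to single bonds. Its product is `C[B:2](C)[C:5]1(c2ccc(F)cc2)[CH:1]=[CH:4][CH:7]=[CH:6]1`, where C5 carries both boron and the aryl group. The reactants drawn for the two paths are mirror images, but either enantiomer can take either path.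

Before any energy was known, a forecaster looked at these structures alone. The forecaster reasoned that boron arriving at C5 would have to come close to the aryl ring. It reasoned that this ring would have to twist and would give up part of its conjugation already at the transition state. Boron arriving at C4 should meet only a hydrogen, and the aryl group should keep its conjugation throughout. The forecaster expected that the product with boron and aryl on C5 would be the isomer of higher energy, and that a more product-like transition state would add to that barrier. The forecaster expected that the shift away from the group would have the lower barrier. It also guessed how wide the gap would be.

What follows is electronic energy at ωB97M-V/def2-TZVP on geometries from B3LYP-D3(BJ)/def2-SVP in the gas phase wherever nothing else is named, with each barrier counted from the reactant at its lowest located minimum. The blind forecast that the shift away from the group path would have the lower barrier holds: the barrier in electronic energy above the reactant at its lowest located minimum at ωB97M-V/def2-TZVP//B3LYP-D3(BJ)/def2-SVP in the gas phase on the shift onto the substituted carbon path, 7.5 kcal/mol, is higher than that on the shift away from the group path, 3.6 kcal/mol. As for the size of the gap, the blind forecast of 3.5 kcal/mol for the gap by which the shift away from the group path would lie below the other, both barriers taken in electronic energy above the reactant at its lowest located minimum at ωB97M-V/def2-TZVP//B3LYP-D3(BJ)/def2-SVP in the gas phase, came out 0.4 kcal/mol too small, which counts as a hit.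

Setting the two paths side by side, the shift away from the group path is favoured over the shift onto the substituted carbon path, of the paths computed, and the barrier in electronic energy above the reactant at its lowest located minimum at ωB97M-V/def2-TZVP//B3LYP-D3(BJ)/def2-SVP in the gas phase of the shift away from the group path lies 3.9 kcal/mol below that of the shift onto the substituted carbon path. Turning to the two products, the reaction energy in electronic energy between the separate, relaxed molecules of the two sides at ωB97M-V/def2-TZVP//B3LYP-D3(BJ)/def2-SVP in the gas phase on the shift away from the group path, 1.4 kcal/mol, is lower than that on the shift onto the substituted carbon path, 5.9 kcal/mol.

Next come the transition states, and the yardstick there is bond order: bond orders are Wiberg bond orders in the IAO basis, at B3LYP-D3(BJ)/def2-SVP. Take the bonds to boron one path at a time. B2-C4 has made 61% of its change in bond order at the transition state of the shift away from the group path, and B2-C1 has made 51% of its change in bond order. Now the same pair of boron bonds on the other route. B2-C5 has made 70% of its change in bond order at the transition state of the shift onto the substituted carbon path, and B2-C1 has made 62% of its change in bond order. Comparing the two routes, the mean share of their change in bond order that the two forming and breaking bonds have made at the transition state of the shift onto the substituted carbon path, 66%, is larger than that at the transition state of the shift away from the group path, 56%. Along each path, the transition state of the shift away from the group path is central, and the transition state of the shift onto the substituted carbon path is late. How evenly the bonds change is a separate question: the synchronicity at the transition state of the shift onto the substituted carbon path, 0.94, and that at the transition state of the shift away from the group path, 0.91, are about the same.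

The method that built the geometries has its own pair of barriers, and the barrier in electronic energy above the reactant at its lowest located minimum at B3LYP-D3(BJ)/def2-SVP in the gas phase on the shift away from the group path, 4.6 kcal/mol, is lower than that on the shift onto the substituted carbon path, 9.6 kcal/mol.

Does the share of change made by the breaking bond at the transition state go along with the barrier in this pair?

In this pair the lower barrier in electronic energy above the reactant at its lowest located minimum at ωB97M-V/def2-TZVP//B3LYP-D3(BJ)/def2-SVP in the gas phase goes with the smaller share of its change in bond order that B2-C1 has made at the transition state.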